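Start at the reactant end of the path, before any bond has started to change: two molecules, the pyrone `COC(=O)c1cccc(=O)o1` and the alkyne `C#CC(C)=O`, and nothing joins them yet. With labels on the reacting atoms, the reaction is `COC(=O)[c:3]1oc(=O)[cH:5][cH:2][cH:4]1.CC(=O)[C:9]#[CH:1]>>COC(=O)[C@@:3]12OC(=O)[C@@H:5]([CH:2]=[CH:4]1)[C:9](C(C)=O)=[CH:1]2`. As drawn, from left to right, this step is a Diels-Alder reaction of a 2-pyrone with an alkyne.

Note to self: walk round the pyrone atom by atom. C3 bears the ester group and is bonded to the ring oxygen. That oxygen is bonded to the ring carbonyl carbon, and this carbon is bonded to C5. From C5 the ring runs through C2 and C4 back to C3. C5, C2 and C4 each carry one hydrogen. The two ends of the diene therefore differ as drawn: C3 has the ester group and the ring oxygen on it, while C5 has a hydrogen and the ring carbonyl carbon. Drawn with localised double bonds, the ring has C4-C3 and C5-C2 as its double bonds, with C2-C4 as the single bond between them.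

The alkyne is short to read. C9 bears the acetyl group, C1 bears one hydrogen, and C9-C1 is the triple bond.

Now the bonds. C5-C9 forms, joining the ring carbon beside the ring carbonyl to the alkyne carbon with the acetyl group. C3-C1 forms, joining the ester-bearing ring carbon to the alkyne carbon with the hydrogen. C9-C1 drops from a triple to a double bond. C4-C3 drops to a single bond, and C5-C2 drops to a single bond. C2-C4 rises to a double bond. No bond breaks as drawn: the ring oxygen stays on C3, and the ring carbonyl carbon stays on C5.

In the product, `COC(=O)[C@:3]12[CH:4]=[CH:2][C@H:5](C(=O)O1)[C:9](C(C)=O)=[CH:1]2`, C3 and C5 are the bridgeheads, each with four single bonds. Three bridges of two atoms each connect them: C4 and C2 with their double bond, C1 and C9 with theirs, and the oxygen and carbonyl carbon of the lactone. The ester group remains on C3, and the acetyl group remains on C9.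

A bond's progress is the share made of its change in Wiberg bond order from end to end of the path; the energies, electronic, in the gas phase, at B3LYP-D3(BJ)/def2-SVP, count from the complex of the two partners. 22.8 kcal/mol is the barrier, -29.2 kcal/mol the reaction energy. At the saddle point C5-C9 measures 2.30 Å (bond order 0.29) and C3-C1 measures 2.11 Å (bond order 0.39). On the mean the two forming bonds have come 35% of their way at the saddle point; the 157 steps of its class computed alike show a median of 33%, eight of ten between 31% and 35%: this step lies at the upper edge of that span, within a point of its end. Cut in two at their median reaction energy, -31.9 kcal/mol, these steps part so: the more downhill half has its saddle points at a median of 32%, the other half at 34%: in this class the bonds have come less far at the saddle points of the more downhill steps; this step is of the less downhill half. Beside two other classes computed alike, from the most downhill on, each with its median reaction energy and the median of how far the bonds have come at its saddle points: an oxidation of a sulfide or thiophene at sulfur by a peracid, 78 steps: -41.9 kcal/mol, 26%; this step's class, 157 steps: -31.9 kcal/mol, 33%; a [2+2] cycloreversion of a cyclobutanone to a ketene and an alkene, 35 steps: +22.7 kcal/mol, 52%. A next step of this step's class has 2 points to allow for around the class's median: eight of ten or more of its steps keep within that; less far the more downhill that next step is. At the more reliable ωB97M-V/def2-TZVP the median reaction energy for the oxidation of a sulfide or thiophene at sulfur by a peracid would be about -52 kcal/mol in place of -41.9 kcal/mol.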